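The ring in which the bonds change has five atoms at the saddle point of `c1ccc([N-:9][N+:8]#[CH:7])cc1.C[CH:2]=[CH2:5]>>C[C@H:2]1[CH:7]=[N:8][N:9](c2ccccc2)[CH2:5]1`: C7, N8, N9, C5 and C2, in that order around the ring. As drawn, from left to right, this step is a 1,3-dipolar cycloaddition of a nitrile imine to an alkene.

What must happen between the two sides? On the left, N9 carries the phenyl ring and is bonded to N8, and N8 is bonded to C7, the carbon with one hydrogen. N9 bears the negative formal charge and N8 the positive one; the product bears neither. The partner has a methyl group on C2, and C2 is doubly bonded to the end carbon C5. Two bonds form: C7-C2 and N9-C5. C2-C5 drops to a single bond. C7-N8 is drawn triple on the left and double on the right.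

Where was this saddle point found? The saddle point and the minima on both sides were optimised at B3LYP-D3(BJ)/def2-SVP, and the two other levels, B3LYP/def2-SVP and B3LYP/6-31G(d), are single points on those geometries. Three questions stay open. How high is the barrier at each level? How much energy lies between the two sides at each? By how much do the single-point barriers differ from the barrier at the geometry's own level?

The setting, unless another is named: electronic energy, B3LYP-D3(BJ)/def2-SVP, the gas phase; a barrier is measured from the separated molecules. In the calculation the step has a barrier of 4.6 kcal/mol at B3LYP-D3(BJ)/def2-SVP in the gas phase, in electronic energy, above the separated molecules. With the first of the single points comes a barrier of 10.9 kcal/mol at B3LYP/def2-SVP//B3LYP-D3(BJ)/def2-SVP in the gas phase, in electronic energy, above the separated molecules. The second single point brings a barrier of 9.4 kcal/mol at B3LYP/6-31G(d)//B3LYP-D3(BJ)/def2-SVP in the gas phase, in electronic energy, above the separated molecules.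

Now the two ends of the step. For the whole reaction the calculation arrives at a -63.7 kcal/mol reaction energy at B3LYP-D3(BJ)/def2-SVP in the gas phase, in electronic energy, between the separate, relaxed molecules of the two sides. The first single point brings a -57.4 kcal/mol reaction energy at B3LYP/def2-SVP//B3LYP-D3(BJ)/def2-SVP in the gas phase, in electronic energy, between the separate, relaxed molecules of the two sides. The second brings a -58.3 kcal/mol reaction energy at B3LYP/6-31G(d)//B3LYP-D3(BJ)/def2-SVP in the gas phase, in electronic energy, between the separate, relaxed molecules of the two sides.

That leaves the barriers side by side, each single point against the geometry's own level. From B3LYP-D3(BJ)/def2-SVP to B3LYP/def2-SVP//B3LYP-D3(BJ)/def2-SVP the barrier, counted from the separated molecules, rises by 6.3 kcal/mol; both barriers are in electronic energy in the gas phase. For the second single point, from B3LYP-D3(BJ)/def2-SVP to B3LYP/6-31G(d)//B3LYP-D3(BJ)/def2-SVP the barrier, counted from the separated molecules, rises by 4.8 kcal/mol; both barriers are in electronic energy in the gas phase.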